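`F/[CH:1]=[CH:4]/[CH:5]=[CH2:8].O=C(C(F)(F)F)[CH:7]=[CH2:2]`

Start with the bonds to be made, C8-C2 and C1-C7, and read them off the reaction as drawn: `F/[CH:1]=[CH:4]/[CH:5]=[CH2:8].O=C(C(F)(F)F)[CH:7]=[CH2:2]>>O=C(C(F)(F)F)[C@H:7]1[C@@H:1](F)[CH:4]=[CH:5][CH2:8][CH2:2]1`. As drawn, from left to right, this step is a Diels-Alder reaction. The diene is an open chain of four carbons with double bonds at C4-C1 and C8-C5; C1 carries a fluorine and a hydrogen, and C8 is a methylene end. The dienophile is a vinyl ketone: its double bond C2-C7 has a methylene end at C2, and C7 carries the trifluoroacetyl group. C8-C2 and C1-C7 form in this step, joining the two ends of the diene to the two carbons of the dienophile. C4-C1, C8-C5 and C2-C7 each drop to a single bond, and C5-C4 rises to a double bond. The product is a six-membered carbon ring. In it C1 bears the fluorine and stands next to C7, which bears the trifluoroacetyl group, each a stereocentre as drawn, while C8 and C2 are linked ring methylene groups. At the saddle point the reacting atoms form a ring of six atoms, the arrangement is endo with the trifluoroacetyl group as reference, and that group is s-cis: its oxygen lies on the same side of its bond to C7 as the double bond C2-C7. Measured from the separated molecules, the two barriers share one level, B3LYP-D3(BJ)/def2-SVP, which also gave geometries and harmonic frequencies; each gas counts as ideal, 1 atm, 298.15 K; in this class two molecules meet at the saddle point. To reach a free energy of activation the electronic barrier is corrected for zero-point energy, for thermal enthalpy and, through minus the temperature times its change, for entropy. +15.9 kcal/mol: that is the correction of this step, whose barrier is 4.5 kcal/mol in electronic energy and 20.4 kcal/mol in free energy. Two molecules become one unit at the saddle point, so free motion turns into vibration: the entropy term alone comes to +14.8 kcal/mol. 3,917 of this class's steps give a median correction of +15.0 kcal/mol; their middle four fifths span +14.2 kcal/mol to +15.8 kcal/mol; the step told here lies over that range. For a further step of the class: its electronic barrier plus 15.0 kcal/mol, margin 0.8 kcal/mol: enough in at least four of five counted steps. Here: 4.5 kcal/mol plus 15.0 kcal/mol makes 19.5 kcal/mol, against 20.4 kcal/mol computed: 0.9 kcal/mol apart, outside the margin. B3LYP-D3(BJ)/def2-SVP puts this step's electronic barrier too low: on the same geometries ωB97M-V/def2-TZVP gives 12.3 kcal/mol.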